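`ClC(Cl)(Cl)[C:7](=[NH:5])[O:4][CH2:9]/[CH:2]=[CH:1]/c1ccc(Br)cc1>>ClC(Cl)(Cl)[C:7]([NH:5][C@H:1](c1ccc(Br)cc1)[CH:2]=[CH2:9])=[O:4]`

Reading the drawing: C7 carries a trichloromethyl group, the imine nitrogen N5 with its one hydrogen, and O4. From O4 the chain runs through the methylene carbon C9 to C2, and C2 is double-bonded to C1. C1 carries a para-bromophenyl group, drawn trans to C9 across that double bond. The reactant is an imidate with an allyl chain on its oxygen, and the aryl ring is the only ring in it.

What happens: N5 bonds to the far end of the allyl chain, at C1, and that N5-C1 bond forms as O4-C9 breaks. In the same step, C7-O4 rises to a double bond and N5-C7 drops to a single bond. On the allyl side, C2-C1 drops to a single bond and C9-C2 rises to a double bond. N5, C7, O4, C9, C2 and C1 are the reacting atoms, and at the saddle point they form a chair-shaped ring of six atoms.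

The product is a secondary amide with O4 as its carbonyl oxygen. Its new stereocentre C1 bears N5, the aryl group, one hydrogen and a vinyl group made of C2 and C9.

Of this reaction's class 39 reactions are computed by us and summarised on a card (the numbers of one class's reactions, counted together); each is, as drawn, a [3,3]-sigmatropic rearrangement of an allylic imidate to an amide (the Overman type); they all start from an allyl trifluoroacetimidate with an (E) aryl or hetaryl group, or a (Z) aryl or hetaryl group on the far end carbon of the allyl part, or an allyl trichloroacetimidate with an (E) aryl or hetaryl group on the far end carbon of the allyl part; the card takes, of each reaction, the path that passes through a chair-shaped saddle point. Measured from the minimum at the reactant end of the path, every barrier here is an electronic energy at ωB97M-V/def2-TZVP//B3LYP-D3(BJ)/def2-SVP in the gas phase. The card's barriers have a median of 32.5 kcal/mol; eight of ten lie between 28.1 kcal/mol and 35.8 kcal/mol. On its own members, one left out at a time, the card's estimate errs by 3.2 kcal/mol on the mean and stays within two kcal/mol for 10% of them. Without this reaction in the count the card's median, its estimate, is 32.3 kcal/mol. Computed, this reaction's barrier comes to 34.9 kcal/mol. The range of eight in ten of the card's barriers has this one inside it. The estimate came out 2.6 kcal/mol too low, a miss smaller than the card's mean error of 3.2 kcal/mol. At the saddle point, the card has N5-C1 between 2.23 Å and 2.30 Å in eight of ten reactions and estimates 2.26 Å; calculated: 2.26 Å; the card has O4-C9 between 2.05 Å and 2.11 Å in eight of ten reactions and estimates 2.07 Å; calculated: 2.06 Å.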